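What sits on or beside the reacting atoms? Start from the drawing: `COc1ccc([C:4]2=[CH:7][CH2:5]C[CH2:1]2)cc1>>COc1ccc([C:4]2=[CH:1]C[CH:5]=[CH:7]2)cc1.[H][H]`. C4 carries a benzene ring with a methoxy group and stands in a double bond to C7. C1 is attached to C4 and carries H1. C5 is attached to C7 and carries H5. One further methylene carbon links C1 and C5 in the five-membered ring.

Which bonds have to change? H5-C5 breaks and C1-H1 breaks, while H5-H1 forms. C4-C1 rises to a double bond, C5-C7 rises to a double bond, and C7-C4 drops to a single bond. The step drawn here, read from left to right, is a loss of dihydrogen from a five-membered ring (a 1,4-elimination across the ring).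

What should all this cost? The forecaster reasoned that two strong single bonds give way to one strong single bond and one weak pi bond, and it judged the step strongly uphill. Conjugation of the new diene with the aryl ring should take a little off that cost. The forecaster argued that an electronic energy would come out larger than a thermal enthalpy. The saddle point was expected to lie far above the products because both carbon-hydrogen bonds would have to stretch at once. The forecaster thought that little pi stabilisation would be present at that point, and it expected only marginal help from the aryl group. The forecaster reasoned that the uphill reaction would push the barrier higher still.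

Any figure needs its terms fixed first. Energies are given in electronic energy at ωB97M-V/def2-TZVP//B3LYP-D3(BJ)/def2-SVP in the gas phase, unless something else is named, and a barrier is counted from the reactant at its lowest located minimum.

How high is the saddle point? The calculation arrives at a 64.7 kcal/mol barrier in electronic energy above the reactant at its lowest located minimum at ωB97M-V/def2-TZVP//B3LYP-D3(BJ)/def2-SVP in the gas phase. The blind forecast of 68.0 kcal/mol for the barrier in electronic energy above the reactant at its lowest located minimum at ωB97M-V/def2-TZVP//B3LYP-D3(BJ)/def2-SVP in the gas phase lies 3.3 kcal/mol over the calculated value.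

From which point is the climb counted? The path has a starting point of its own, which yields a 64.5 kcal/mol barrier in electronic energy above the minimum at the reactant end of the path at ωB97M-V/def2-TZVP//B3LYP-D3(BJ)/def2-SVP in the gas phase.

What happens on the same geometries at other levels? The barrier in electronic energy above the reactant at its lowest located minimum in the gas phase, always with the saddle point and the minima on both sides as optimised at B3LYP-D3(BJ)/def2-SVP, comes to 61.2 kcal/mol at B3LYP-D3(BJ)/def2-SVP, 66.0 kcal/mol at B3LYP/6-31G(d), 61.4 kcal/mol at B3LYP-D3(BJ)/def2-TZVP, 61.3 kcal/mol at PBE0-D3(BJ)/def2-TZVP and 64.7 kcal/mol at ωB97M-V/def2-TZVP. Each figure can then be set against the one from the level of the geometry. Going from B3LYP-D3(BJ)/def2-SVP to B3LYP/6-31G(d)//B3LYP-D3(BJ)/def2-SVP, in electronic energy in the gas phase, raises the barrier, counted from the reactant at its lowest located minimum, by 4.8 kcal/mol. And the two remaining levels? Going from B3LYP-D3(BJ)/def2-SVP to B3LYP-D3(BJ)/def2-TZVP//B3LYP-D3(BJ)/def2-SVP, in electronic energy in the gas phase, moves the barrier, counted from the reactant at its lowest located minimum, by 0.2 kcal/mol, which counts as about the same. Going from B3LYP-D3(BJ)/def2-SVP to PBE0-D3(BJ)/def2-TZVP//B3LYP-D3(BJ)/def2-SVP, in electronic energy in the gas phase, moves the barrier, counted from the reactant at its lowest located minimum, by 0.1 kcal/mol, which counts as about the same.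

Where does the step lead? The path shows a 31.6 kcal/mol reaction energy in electronic energy between the minima at the two ends of the path at ωB97M-V/def2-TZVP//B3LYP-D3(BJ)/def2-SVP in the gas phase. It also shows a 31.8 kcal/mol reaction energy in electronic energy between the minima at the two ends of the path at B3LYP-D3(BJ)/def2-SVP in the gas phase. The step comes with a 33.1 kcal/mol reaction energy in electronic energy between the separate, relaxed molecules of the two sides at ωB97M-V/def2-TZVP//B3LYP-D3(BJ)/def2-SVP in the gas phase. The blind forecast of 30.0 kcal/mol for the reaction energy in electronic energy between the separate, relaxed molecules of the two sides at ωB97M-V/def2-TZVP//B3LYP-D3(BJ)/def2-SVP in the gas phase lies 3.1 kcal/mol under the calculated value.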